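`N#C[C:5]1=[CH:7]C[CH:3]=[CH:6]1.N#C[C:4]#[CH:1]`

Student: What does this step's barrier come to in two kinds of calculation, and what do I allow for on a next step of its kind?

Tutor: A cyano group sits on C5 of the ring in `N#C[C:5]1=[CH:7]C[CH:3]=[CH:6]1`, and a second cyano group sits on C4 of the alkyne `N#C[C:4]#[CH:1]`; the whole step is drawn as `N#C[C:5]1=[CH:7]C[CH:3]=[CH:6]1.N#C[C:4]#[CH:1]>>N#C[C:5]1=[CH:6][C@@H:3]2C[C@H:7]1[CH:1]=[C:4]2C#N`. As drawn, from left to right, this step is a Diels-Alder reaction with an alkyne as the dienophile.

Take the ring molecule carefully. Five carbons make up its ring. C5 and C7 share one double bond, C3 and C6 share the other, and the single bond C5-C6 joins the two double bonds. The remaining ring carbon is a methylene group, and it links C7 to C3. The diene runs from C7 through C5 and C6 to C3. Its two ends, C7 and C3, each bear one hydrogen. Of its inner carbons, C5 bears the cyano group and C6 bears a hydrogen, so the cyano-bearing carbon is bonded directly to the end C7. In the alkyne, C1 and C4 share the triple bond; C1 bears one hydrogen and C4 bears the cyano group.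

Two bonds form, C7-C1 and C3-C4. The hydrogen-bearing alkyne carbon thus joins the diene end beside the cyano-bearing C5, and the cyano-bearing C4 joins the diene end beside C6. At the saddle point the reacting atoms form a ring of six atoms: C7, C5, C6, C3, C4 and C1. C7-C5 drops to a single bond, C6-C3 drops to a single bond, and C5-C6 rises to a double bond. C1-C4 drops to a double bond. The product `N#C[C:5]1=[CH:6][C@@H:3]2C[C@H:7]1[CH:1]=[C:4]2C#N` is bridged: the methylene carbon now spans C3 and C7, which are bridgeheads with one hydrogen each, and the two cyano groups stand on C5 and C4, one on each of the two double bonds.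

Barriers from the separated molecules, in electronic energy, in the gas phase, on geometries optimised at B3LYP-D3(BJ)/def2-SVP. 10.8 kcal/mol at B3LYP-D3(BJ)/def2-SVP, 13.6 kcal/mol at B3LYP-D3(BJ)/def2-TZVP: this step's barrier moves by +2.8 kcal/mol between the two. In its class, 78 steps computed alike, the same change comes to +2.5 kcal/mol in the median and to between +1.6 kcal/mol and +3.1 kcal/mol in eight of ten: this step lies inside that span. A next step of this class computed alike: its barrier at B3LYP-D3(BJ)/def2-SVP plus the class's median, give or take 0.9 kcal/mol, is what to expect at B3LYP-D3(BJ)/def2-TZVP: it held in eight of ten or more of these steps. This step's own sum, 13.3 kcal/mol, misses its barrier at B3LYP-D3(BJ)/def2-TZVP by 0.3 kcal/mol: within the allowance; with nothing added the two barriers lie 2.8 kcal/mol apart; this step is one of the 78 steps counted.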